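Seeing only the structures, the forecaster thought of the five-membered ring. Let us put the reaction on the board: `O=[c:3]1[o:9][n:6][c:1](-[c:2]2ccc(-c3ccccc3F)cc2)[o:5]1>>O=[C:3]=[O:9].Fc1ccccc1-c1cc[c:2]([N:6]=[C:1]=[O:5])cc1`. We read the ring atoms off the left side in turn: C3, O9, N6, C1 and O5. C3 carries a carbonyl oxygen outside the ring, and C1 carries the aryl group through C2. The benzene ring that holds C2 bears, para to C2, a second benzene ring with an ortho fluorine. On the right we find carbon dioxide, built from C3, O9 and the carbonyl oxygen, and a molecule in which N6 now holds the aryl group. Comparing the two sides, C2-N6 forms, while C2-C1, N6-O9 and C3-O5 break. C1-O5 rises to a double bond, and O9-C3 rises to a double bond as well.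

The step drawn here, read from left to right, is a loss of carbon dioxide from a dioxazolone to an isocyanate (the Lossen type).

Back to the forecaster. The forecaster reasoned that the weak N6-O9 and the stability of carbon dioxide would keep the barrier beneath the cost of a plain carbon-carbon cleavage. It argued that a price should remain, since two ring bonds would have to break and the conjugation of the ring would be disturbed ahead of any real gain from the new bond. Weighing these, the forecaster inferred a figure for the barrier. The forecaster pictured a transition state ruled by the unzipping of the ring. It expected N6-O9 to be largely broken and C3-O5 to be stretched. The aryl group should only have begun to lean from C1 toward N6, so C2-C1 should be only slightly lengthened. With ring cleavage advanced and migration barely started, the forecaster concluded that the transition state would be neither reactant-like nor product-like but central.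

We can now open the calculation, and we fix our terms on the board. Energies are given in electronic energy at ωB97M-V/def2-TZVP//B3LYP-D3(BJ)/def2-SVP in the gas phase, unless something else is named, and a barrier is counted from the reactant at its lowest located minimum. For the step as a whole, the calculation gives a -37.8 kcal/mol reaction energy in electronic energy between the separate, relaxed molecules of the two sides at ωB97M-V/def2-TZVP//B3LYP-D3(BJ)/def2-SVP in the gas phase. Does the surrounding medium touch the climb? Going from the gas phase to the SMD (solvation model based on density) continuum model of acetonitrile at B3LYP-D3(BJ)/def2-SVP, in electronic energy, lowers the barrier, counted from the reactant at its lowest located minimum, by 1.2 kcal/mol. Going from the gas phase to the SMD (solvation model based on density) continuum model of toluene at B3LYP-D3(BJ)/def2-SVP, in electronic energy, moves the barrier, counted from the reactant at its lowest located minimum, by 0.5 kcal/mol, which counts as about the same. How high is the climb itself? In the calculation, the barrier in electronic energy above the reactant at its lowest located minimum in the gas phase, always with the saddle point and the minima on both sides as optimised at B3LYP-D3(BJ)/def2-SVP, comes to 42.2 kcal/mol at B3LYP-D3(BJ)/def2-SVP, 37.7 kcal/mol at B3LYP-D3(BJ)/def2-TZVP, 46.7 kcal/mol at PBE0-D3(BJ)/def2-TZVP, 45.9 kcal/mol at ωB97X-D/def2-TZVP and 45.2 kcal/mol at ωB97M-V/def2-TZVP. The blind forecast of 36.0 kcal/mol for the barrier in electronic energy above the reactant at its lowest located minimum at ωB97M-V/def2-TZVP//B3LYP-D3(BJ)/def2-SVP in the gas phase was 9.2 kcal/mol too low.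

Now we walk up to the saddle point and take the bonds one at a time. By bond order is meant the Wiberg bond order in the IAO basis, by charge the IAO charge, at B3LYP-D3(BJ)/def2-SVP. At the aryl link, the computed path has C2-C1 measuring 1.46 Å at the reactant end of the path and C2-C1 measuring 1.53 Å at the transition state. The forecast of 1.62 Å for C2-C1 was 0.09 Å too long, which counts as a hit. At the ring oxygen O5, the optimised structures have C3-O5 measuring 1.38 Å at the reactant end of the path and C3-O5 measuring 2.06 Å at the transition state. For this ring bond, the forecast of 1.95 Å for C3-O5 was 0.11 Å too short, which counts as a hit. The nitrogen end of the ring shows N6-O9 measuring 1.41 Å at the reactant end of the path and N6-O9 measuring 1.95 Å at the transition state. The new bond has C2-N6 measuring 2.13 Å and C2-N6 measuring 1.39 Å at the product end of the path.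

We also want the two bonds that end up double, and the saddle point carries a bond order of 1.48 for C1-O5 at the transition state and a bond order of 1.65 for O9-C3. The charges on the two ring oxygens come next, with a charge of -0.30 e on O5 at the reactant end of the path and a charge of -0.45 e on O5 at the transition state. The other ring oxygen has a charge of -0.21 e on O9 at the reactant end of the path and a charge of -0.31 e on O9 at the transition state.

How far has each bond come? N6-O9 has made 66% of its change in bond order, and C3-O5 has made 76% of its change in bond order. C2-N6 has made 16% of its change in bond order, and C2-C1 has made 21% of its change in bond order. Along the path the bonds change in one stage. On average the four forming and breaking bonds stand at 45% of their change in bond order at the transition state. As for the look of the saddle point, the blind forecast that the transition state would be central holds: this is a central transition state.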